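`C=C[C:4](C(=O)OC)=[N+:6]=[N-:2].N#C[C:3](C#N)=[CH2:5]`

I begin with what is drawn. The diazo carbon C4 carries an ester group and a second group. That second group is the one change: a vinyl group in `C=CC(=[N+]=[N-])C(=O)OC`, an ethyl group in `CCC(=[N+]=[N-])C(=O)OC`. The alkene partner is the same in both, `[CH2:5]=[C:3](C#N)C#N`. Its C3 bears two cyano groups and its C5 is a bare methylene end. I write out the vinyl member: `C=C[C:4](C(=O)OC)=[N+:6]=[N-:2].N#C[C:3](C#N)=[CH2:5]>>C=C[C@@:4]1(C(=O)OC)[N:6]=[N:2][C:3](C#N)(C#N)[CH2:5]1`. The ethyl member carries the same labels. Two bonds form, C4-C5 and N2-C3. C5-C3 drops to a single bond, and C4-N6 drops to a single bond as well. The ring that closes has five atoms. I note the position of the change. The varied group sits directly on C4, an atom that gains a bond.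

What could be foreseen from these drawings alone? The forecaster reasoned that the barrier height should depend on how willing C4 is to give up electron density and to turn pyramidal. It thought a vinyl group would conjugate with the diazo unit in the reactant. That conjugation would be forfeited as C4 turned pyramidal. An ethyl group should have no such conjugation to give up. The forecaster concluded that the ethyl member would have the lower barrier, and it guessed a size for the gap.

Energies are given in electronic energy at ωB97M-V/def2-TZVP//B3LYP-D3(BJ)/def2-SVP in the gas phase, unless something else is named, and a barrier is counted from the separated molecules. The blind forecast that the ethyl member would have the lower barrier holds: the barrier in electronic energy above the separated molecules at ωB97M-V/def2-TZVP//B3LYP-D3(BJ)/def2-SVP in the gas phase for the vinyl member, 11.7 kcal/mol, is higher than that for the ethyl member, 7.0 kcal/mol. On the size of the gap, the blind forecast of 1.5 kcal/mol for the gap by which the ethyl member would lie below the other, both barriers taken in electronic energy above the separated molecules at ωB97M-V/def2-TZVP//B3LYP-D3(BJ)/def2-SVP in the gas phase, came out 3.2 kcal/mol too small. I fix the effect of the change before going on. In the calculation, the barrier in electronic energy above the separated molecules at ωB97M-V/def2-TZVP//B3LYP-D3(BJ)/def2-SVP in the gas phase of the ethyl member lies 4.7 kcal/mol below that of the vinyl member.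

Now I open each transition state, one member at a time. The varied group stands on C4. The bond to ask about next is C4-C5, and then N2-C3. The bond orders are of Wiberg's kind, in the IAO basis, at B3LYP-D3(BJ)/def2-SVP. I take the vinyl member now. C4-C5 is further along than N2-C3 at the transition state of the vinyl member. I turn to the ethyl member. C4-C5 is further along than N2-C3 at the transition state of the ethyl member.

How far has each forming bond come, member against member? The two members are about the same in the mean share of their change in bond order that the two forming bonds have made, the share of its change in bond order that C4-C5 has made and the share of its change in bond order that N2-C3 has made, all at the transition state. Where on the path do the two saddle points stand? The transition state is early in both members. How evenly do the two forming bonds change? The synchronicity at the transition state of the vinyl member, 0.67, is larger than that at the transition state of the ethyl member, 0.60.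

Where does the step end? I follow both members through to the finished ring. The reaction energy in electronic energy between the separate, relaxed molecules of the two sides at ωB97M-V/def2-TZVP//B3LYP-D3(BJ)/def2-SVP in the gas phase for the vinyl member, -18.7 kcal/mol, is higher than that for the ethyl member, -25.0 kcal/mol.

One last look remains: the two barriers again, at the level of the geometries. The barrier in electronic energy above the separated molecules at B3LYP-D3(BJ)/def2-SVP in the gas phase for the ethyl member, 3.2 kcal/mol, is lower than that for the vinyl member, 8.1 kcal/mol.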